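Groups at the reacting atoms, read straight off the drawing: `[BH3-:9][NH3+:5].Clc1ccc([C:8](C2CC2)=[O:1])cc1>>[BH2:9][NH2:5].Clc1ccc([C@@H:8](C2CC2)[OH:1])cc1`. As drawn, from left to right, this step is a transfer of two hydrogens from an amine borane to a carbonyl group. The amine borane `[BH3-:9][NH3+:5]` has a single B9-N5 bond, with three hydrogens on B9, H9 among them, and three on N5, H5 among them. B9 carries the formal negative charge and N5 the formal positive one. The ketone `[O:1]=[C:8](c1ccc(Cl)cc1)C1CC1` has C8 double-bonded to O1. C8 bears two further groups: a three-membered cyclopropyl ring and a para-chlorophenyl ring. Two bonds break, B9-H9 and H5-N5, and two form, H9-C8 and H5-O1: the hydrogen on boron ends up on the carbonyl carbon, the hydrogen on nitrogen on the carbonyl oxygen. C8-O1 drops to a single bond. New in the alcohol `[OH:1][C@@H:8](c1ccc(Cl)cc1)C1CC1`: C8 bears the former H9 and is drawn as a stereocentre, and O1 bears the former H5. In `[BH2:9][NH2:5]`, B9 and N5 each bear two hydrogens, and neither atom carries a formal charge. The two barriers are taken from the separated molecules; one level serves throughout, B3LYP-D3(BJ)/def2-SVP in the gas phase, for geometries and harmonic frequencies too; in this class two molecules meet at the saddle point. Zero-point energy is what a molecule's vibrations keep at absolute zero; a barrier takes in its change from starting point to saddle point. This step has an electronic barrier of 3.4 kcal/mol; with zero-point energy it stands at 2.0 kcal/mol: a correction of -1.4 kcal/mol. 39 of this class's steps give a median correction of -1.1 kcal/mol; their middle four fifths span -1.5 kcal/mol to -0.5 kcal/mol; the step told here lies inside that range. A margin of 0.6 kcal/mol around the electronic barrier less 1.1 kcal/mol took in at least four in five of these steps: keep it for a further step. What the median correction gives here, 2.3 kcal/mol, misses the computed 2.0 kcal/mol by 0.3 kcal/mol: inside the margin.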